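`CC[C@H:9]([CH2:1]C=O)[O:3][C:5](SC)=[S:7]`

What does the drawing itself vouch for? C9 carries an ethyl group and the oxygen O3. O3 is joined to C5, and C5 bears the thiocarbonyl sulfur S7 and a methylthio group. Next to C9 stands C1, which carries H1 and the aldehyde group. The step as drawn is `CC[C@H:9]([CH2:1]C=O)[O:3][C:5](SC)=[S:7]>>CC/[CH:9]=[CH:1]/C=O.CS[C:5](=[O:3])[SH:7]`. The step drawn here, read from left to right, is a Chugaev elimination.

Which bonds must change? H1-S7 forms, while H1-C1 and C9-O3 break. C1-C9 rises to a double bond, O3-C5 rises to a double bond, and C5-S7 drops to a single bond. The atoms C1, H1, S7, C5, O3 and C9 form a ring of six atoms at the transition state.

The forecaster reasoned that a hydrogen next to the aldehyde would be acidic and easy to transfer. It expected the negative charge building on C1 to spread into the carbonyl oxygen, so H1-S7 should form before C9-O3 broke. The forecaster argued that developing conjugation would stabilise the transition state and bring the barrier below that of a plain alkyl xanthate. The forecaster concluded that the bond changes would fall within one cyclic transition state with no intermediate, giving a single stage. It judged that this transition state would lie roughly midway between reactant and product and would count as central.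

A sceptic takes none of that on trust, so on to the calculation. The level is B3LYP-D3(BJ)/def2-SVP in the gas phase, the energies are given in electronic energy and a barrier is counted from the minimum at the reactant end of the path, unless something else is named. By bond order is meant the Wiberg bond order in the IAO basis, by charge the IAO charge.

Does the path break into stages? The blind forecast that the path would run in one stage holds: along the path the bonds change in one stage.

What has become of H1-S7, H1-C1 and C9-O3 by the middle of the stretch? The point at 50% of the stretch of the path in which the bonds change has an electronic energy at B3LYP-D3(BJ)/def2-SVP in the gas phase of 28.5 kcal/mol above the minimum at the reactant end of the path, with 1.75 Å for H1-S7 (bond order 0.36), 1.27 Å for H1-C1 (0.53), 1.99 Å for C9-O3 (0.38).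

Where does the transition state lie, then? The transition state is reached at 52% of the stretch of the path in which the bonds change. The blind forecast that the transition state would be central holds: early or late is judged here by the bond orders: on average the three forming and breaking bonds have come 50% of their way at the transition state (early under 40%, late over 60%), which makes it central; the place on the way, in per cent of the stretch, is a second measure.

Which of the three bonds moves ahead along the path? H1-S7 has made half of its change by 54% of the stretch of the path in which the bonds change, H1-C1 has made half of its change by 53% of that stretch, and C9-O3 has made half of its change by 46% of that stretch. The blind forecast that H1-S7 would change before C9-O3 along the path has the numbers leaning against it: they put C9-O3 ahead, though not by enough on every measure for a firm call.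

And the two bonds at H1? At the transition state, H1-C1 and H1-S7 are about equally far along.

How high is the climb? The calculation gives a barrier of 33.5 kcal/mol in electronic energy above the minimum at the reactant end of the path at ωB97M-V/def2-TZVP//B3LYP-D3(BJ)/def2-SVP in the gas phase. Beside it stands a barrier of 28.5 kcal/mol in electronic energy above the minimum at the reactant end of the path at B3LYP-D3(BJ)/def2-SVP in the gas phase. The blind forecast of 30.0 kcal/mol for the barrier in electronic energy above the minimum at the reactant end of the path at B3LYP-D3(BJ)/def2-SVP in the gas phase came out 1.5 kcal/mol too high, which counts as a hit.

Further along, what remains of H1-C1 and C9-O3? The point at 95% of the stretch of the path in which the bonds change has an electronic energy at B3LYP-D3(BJ)/def2-SVP in the gas phase of 13.1 kcal/mol above the minimum at the reactant end of the path, with 1.36 Å for H1-S7 (bond order 0.91), 2.03 Å for H1-C1 (0.04), 2.31 Å for C9-O3 (0.06). At 95% of that stretch the path is not yet at its end: the energy there lies 13.1 kcal/mol above the minimum at the product end of the path. The step has a reaction energy that comes to 0.0 kcal/mol in electronic energy between the minima at the two ends of the path at B3LYP-D3(BJ)/def2-SVP in the gas phase.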